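`O=[C:5]1[CH2:8][C@@:7](C2CCCC2)(C(F)(F)F)[O:6]1>>O=[C:5]=[CH2:8].FC(F)(F)[C:7](C1CCCC1)=[O:6]`

`CC(=O)OC[C@:7]1(C(F)(F)F)[CH2:8][C:5](=O)[O:6]1>>CC(=O)OC[C:7](C(F)(F)F)=[O:6].O=[C:5]=[CH2:8]`

Taken from left to right as drawn, each of the two reactions is a [2+2] cycloreversion of a beta-lactone to a ketene and a carbonyl compound.

The cyclopentyl member and the acetoxymethyl member share one frame. Each left-hand side is a single molecule built on a four-membered lactone ring that carries a trifluoromethyl group. Each right-hand side is two separate molecules, and one of them, the ketene, is the same molecule in both reactions. In the ring, the carbonyl carbon C5 is bonded to the methylene carbon C8 and to the ring oxygen O6, and C7 closes the ring between C8 and O6. Two ring bonds break, C8-C7 and O6-C5, so the right-hand side has no ring of this kind. C8-C5 rises to a double bond in the ketene, and C7-O6 rises to a double bond in the carbonyl compound. The one group that is changed stands on C7, an atom whose bonds change. In the cyclopentyl member a carbon of the cyclopentyl ring is bonded directly to C7. In the acetoxymethyl member the bond to C7 comes from a methylene carbon, and the ester group is attached to that carbon, one atom removed from C7. On the right-hand side the group stands on C7, now the carbonyl carbon of the carbonyl compound, and the ketene carries none of it.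

Both reaction energies are defined alike: the difference between the separate, relaxed molecules of the two sides, with the left-hand side subtracted; neither the level nor the medium changes: each number is a reaction energy at B3LYP-D3(BJ)/def2-SVP in the gas phase; neither kind of energy has structures of its own: structures and harmonic frequencies are those of B3LYP-D3(BJ)/def2-SVP; which member has the lower, that is the more negative, reaction energy is said only for differences above 1.0 kcal/mol; the conditions behind a free energy are an ideal gas at 1 atm for each molecule, and 298.15 K; two product molecules have more free motion than the one reactant had, and only the free energy counts that gain of entropy. In electronic energy the cyclopentyl member shows a reaction energy of 33.1 kcal/mol, the acetoxymethyl member one of 36.4 kcal/mol; the cyclopentyl member's reaction energy is the lower of the two, by 3.3 kcal/mol. The cyclopentyl member's reaction energy in free energy amounts to 15.2 kcal/mol, the acetoxymethyl member's to 18.5 kcal/mol; the difference comes to 3.3 kcal/mol, and the lower value belongs to the cyclopentyl member. Subtracting the cyclopentyl member's reaction energy from the acetoxymethyl member's gives the energy of a formal exchange: the acetoxymethyl member's reaction forwards, the cyclopentyl member's backwards. The shifts from electronic energy to free energy are -17.9 kcal/mol (the cyclopentyl member) and -17.9 kcal/mol (the acetoxymethyl member): the difference stays at +3.3 kcal/mol, the same to the tenth. From 138 reactions of this class 170 pairs were formed and counted: a reaction energy shifts by 17.6 kcal/mol in the median, a difference by 0.6 kcal/mol (sizes only); eight in ten differences change by 1.1 kcal/mol at most; a lower member is named in electronic energy in 136 pairs; in free energy that member stays lower in 124, gives way in none, and the call is too close in 12; the pairs counted for the class include this pair. For a pair of the class that was not counted, estimate the difference in free energy by the one in electronic energy; eight times out of ten the two lie within 1.1 kcal/mol; of the 136 ranked pairs the ranking survives in 124; single reaction energies are shifted at least twice as much, 17.6 kcal/mol against 0.6 kcal/mol in the median; the accuracy of the harmonic treatment is not what these counts test. The rule holds exactly here: the difference is the same to the tenth at both settings; and the cyclopentyl member keeps the lower reaction energy from electronic energy to free energy.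

How often such an estimate holds was counted on some computed cases of the class; for further cases it may hold less often.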